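`COB(OC)[C:9]1=[CH:11][C@H:7]2[O:2][C:3](=O)[C@:8]1(Cl)[CH:10]=[CH:1]2`

Chlorine sits on C8, a hydrogen on C7 and the dimethoxyboryl group on C9, the ring neighbour of C8, while the carbonyl carbon C3 is bonded to C8 and the ester oxygen O2 to C7: `COB(OC)[C:9]1=[CH:11][C@H:7]2[O:2][C:3](=O)[C@:8]1(Cl)[CH:10]=[CH:1]2>>O=[C:3]=[O:2].COB(OC)[c:9]1[c:8](Cl)[cH:10][cH:1][cH:7][cH:11]1`. The step drawn here, read from left to right, is a retro-Diels-Alder loss of carbon dioxide from the bicyclic adduct of a 2-pyrone and an alkyne. The reactant is a bicyclic lactone with C7 and C8 as its bridgeheads. Three bridges of two atoms each run between them: C11 and C9, joined by a double bond, with boron on C9; C1 and C10, joined by a second double bond and each bearing a hydrogen; and O2 and C3, the ester link, with a carbonyl oxygen on C3. Two bonds break, C8-C3 and C7-O2, and these are the bonds that tie the ester bridge to the bridgeheads. That bridge leaves as carbon dioxide: O2-C3 rises to a double bond, and C3 now bears two doubly bonded oxygens. The other product is a benzene ring built from C7, C11, C9, C8, C10 and C1, in which each former bridgehead is a ring carbon with one substituent: chlorine on C8, hydrogen on C7. The chlorine and the dimethoxyboryl group are now ortho substituents on that ring. Barriers from the reactant at its lowest located minimum, in electronic energy, in the gas phase, on geometries optimised at B3LYP-D3(BJ)/def2-SVP. At B3LYP-D3(BJ)/def2-SVP this step's barrier is 15.5 kcal/mol, at ωB97M-V/def2-TZVP 20.3 kcal/mol: a move by +4.8 kcal/mol. Among the 357 steps of its class computed alike the median move is +4.8 kcal/mol; between +4.3 kcal/mol and +5.3 kcal/mol lie eight of ten: this step lies inside that span. For a next step of this class computed alike, add the class's median to its barrier at B3LYP-D3(BJ)/def2-SVP and allow 0.5 kcal/mol either way for the barrier at ωB97M-V/def2-TZVP: of the steps counted, eight of ten or more bear that out. With nothing added this step's barriers at B3LYP-D3(BJ)/def2-SVP and at ωB97M-V/def2-TZVP lie 4.8 kcal/mol apart; once the median is added the distance is 0.0 kcal/mol (the sum: 20.3 kcal/mol): within the allowance. This step is one of the 357 steps counted.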